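Bonds to sort out in `C[N+:9](C)([CH2:5][CH3:6])[CH-:3][c:2]1ccccc1F>>[CH2:6]=[CH2:5].C[N:9](C)[CH2:3][c:2]1ccccc1F`: H6-C3 has to form, H6-C6 and C5-N9 have to break. As drawn, from left to right, this step is an alpha',beta elimination of a free ammonium ylide over five centres, the ylide carbon taking the beta hydrogen, giving an alkene and a tertiary amine. The reactant, `[CH3:6][CH2:5][N+:9](C)(C)[CH-:3][c:2]1ccccc1F`, carries two formal charges on neighbouring atoms, plus on N9 and minus on C3, and the molecule is neutral overall. N9 holds four carbons: two methyl groups, the ethyl carbon C5, and C3. C6 is the methyl end of that ethyl group, with H6 as one of its three hydrogens, and C5 has two hydrogens. C3 has one hydrogen of its own and is joined to C2 of a benzene ring. One ring carbon next to C2 bears a fluorine. C6-C5 rises to a double bond. The alkene product is `[CH2:6]=[CH2:5]`, with two hydrogens on each of C5 and C6. In the other product, `C[N:9](C)[CH2:3][c:2]1ccccc1F`, N9 and C3 carry no formal charge, N9 holds three carbons, and C3 is a methylene carbon with the former H6 as one of its two hydrogens. The barriers told here are electronic energies, all at B3LYP-D3(BJ)/def2-SVP; every structure stays as optimised in the gas phase; a solvent model changes the energy alone; the zero of every barrier is the reactant at its lowest located minimum. The barrier of this step is 10.2 kcal/mol in the gas phase, 15.8 kcal/mol in a conductor-like polarizable continuum model of acetonitrile; the shift with the change of medium is +5.6 kcal/mol. Among the steps counted for the class, 35 in all, a median shift of +6.3 kcal/mol is found, and a span of +4.5 kcal/mol to +7.9 kcal/mol for eight of ten; this step is one of the counted; it lies within that span. Turning to a further step of this class, add 6.3 kcal/mol to the value in the gas phase, and the result estimates that step's barrier in the conductor-like model of acetonitrile, the margin being 1.8 kcal/mol, the span's greatest distance from the median; such a margin leaves the continuum model's own error aside. Worked through for this step, 10.2 kcal/mol plus 6.3 kcal/mol equals 16.5 kcal/mol; the barrier computed in the conductor-like model of acetonitrile is 15.8 kcal/mol, so that 0.7 kcal/mol lies between the two, inside the margin; had nothing been added, 5.6 kcal/mol would lie between the two.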